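The bonds that have to be made in `COC(=O)[C:3]#[N+:1][N-:6]C.N#C/[CH:2]=[CH:8]/C#N>>COC(=O)[C:3]1=[N:1][N:6](C)[C@H:8](C#N)[C@H:2]1C#N` are C3-C2 and N6-C8, and none has to be broken outright. As drawn, from left to right, this step is a 1,3-dipolar cycloaddition of a nitrile imine to an alkene. The nitrile imine `C[N-:6][N+:1]#[C:3]C(=O)OC` is an open chain whose reacting atoms are C3, N1 and N6. C3 bears the methyl ester group and is triply bonded to N1, which carries a formal positive charge. N1 is singly bonded to N6, which carries a formal negative charge and bears a methyl group. The alkene `N#C/[CH:2]=[CH:8]/C#N` has C2 and C8 joined by a double bond. Each of these two carbons bears one hydrogen and one cyano group, and the two cyano groups are drawn trans across C2-C8. The new bonds join the two ends of the chain to the two ends of the alkene: C3 to C2 through C3-C2, and N6 to C8 through N6-C8. With them, C3-N1 drops to a double bond and C2-C8 drops to a single bond, and the two formal charges are gone from the drawing. The product `COC(=O)[C:3]1=[N:1][N:6](C)[C@H:8](C#N)[C@H:2]1C#N` is neutral and holds a new ring of five atoms, in which C3 still bears the ester group and N6 now bears its methyl group and three bonds in all. C2 and C8 each keep their hydrogen and cyano group and are drawn as stereocentres. On geometries from B3LYP-D3(BJ)/def2-SVP throughout: electronic energies in the gas phase, with barriers from the complex of the two partners. Counted from the separated molecules this step's barrier at B3LYP-D3(BJ)/def2-SVP is negative, -4.2 kcal/mol: the two first bind to a complex 9.4 kcal/mol below them, and the saddle point still lies below where they started; so the barriers here count from that complex. One caution: in a basis of this size each partner borrows the other's basis functions once the two are close, which lowers the complex and the transition state by a few kcal/mol against the separated molecules (basis-set superposition). 5.2 kcal/mol at B3LYP-D3(BJ)/def2-SVP, 7.4 kcal/mol at ωB97M-V/def2-TZVP: this step's barrier moves by +2.2 kcal/mol between the two. The 285 steps of its class computed alike show +1.8 kcal/mol in the median for that change, eight of ten between +0.5 kcal/mol and +3.1 kcal/mol: this step lies inside that span. The barrier at B3LYP-D3(BJ)/def2-SVP with the class's median added came within 1.3 kcal/mol of the barrier at ωB97M-V/def2-TZVP in eight of ten or more of these steps: allow for as much on a next step of the class. This step's own sum, 7.0 kcal/mol, misses its barrier at ωB97M-V/def2-TZVP by 0.4 kcal/mol: within the allowance; taken as it is, the barrier at B3LYP-D3(BJ)/def2-SVP misses that at ωB97M-V/def2-TZVP by 2.2 kcal/mol; this step is one of the 285 steps counted.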